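`CCN1C(C)=Nc2cc[c:4]([Br:3])cc2[C@H]1c1ccccc1.[Cu:1]<-1(<-[n]2ccccc2-c2cccc[n]21)[N:2]1C(CCC1)=O`

The organic partner is a bromodihydroquinazoline, with Br3 on ring carbon C4 of its benzene ring. Fused to that benzene ring is a six-membered ring carrying an ethyl group on nitrogen, a methyl group on the amidine carbon and a phenyl group on the saturated carbon. Here it meets a copper amidate complex: `CCN1C(C)=Nc2cc[c:4]([Br:3])cc2[C@H]1c1ccccc1.[Cu:1]<-1(<-[n]2ccccc2-c2cccc[n]21)[N:2]1C(CCC1)=O>>[Cu:1]<-1([N:2]2C(=O)CCC2)([Br:3])([c:4]2cc3c(N=C(N(CC)[C@@H]3c3ccccc3)C)cc2)<-[n]2c(cccc2)-c2cccc[n]21`. What happens here is an oxidative addition of an aryl halide to a neutral copper complex. At the start Cu1 carries bipyridine and a deprotonated pyrrolidinone. The two drawn molecules make up a single complex at the start, yet the aryl halide is not yet bound to Cu1 at the start, and its approach is part of the climb. As the drawing has it, Cu1-C4 and Cu1-Br3 form while C4-Br3 breaks. This is one step of the cycle, from a complex treated as already formed. The pyrrolidinone ring holds five atoms, with its carbonyl carbon bonded to N2, and N2 stays on Cu1 in the end drawing. Behind both geometries and energies stands OrbMol v2 (a neural network potential). The complex was taken as a singlet throughout.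

The forecaster was given the drawing, the kind of step, the method and a note on the starting form, and no number. The forecaster read the amidate on N2 as a strong donor that pushed the filled metal orbitals up, letting Cu1 feed electrons into the antibonding orbital of C4-Br3. It still judged the oxidation of copper costly, as the d shell held its electrons tightly and the product was a crowded centre. It judged the aryl ring neither strongly activated nor deactivated, and it noted that C4 had no ortho substituent to crowd the bond. Bromide seemed a moderately good leaving atom, but the gas phase gave no help to the charge separation at the polar saddle, and dispersion contact between the arene and the complex in the starting minimum added to the climb. It took the product for a genuine but strained species, with the new bonds at Cu1 only partly repaying the broken bond. It reasoned that an uphill step suggested a late saddle, with Cu1-C4 nearly formed and C4-Br3 well stretched.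

OrbMol v2 approximates ωB97M-V/def2-TZVPD, and a small network trained at that level on similar steps corrected the electronic energies. Zero-point energy is left out of the electronic energies. Gas-phase electronic energy is meant, measured from the starting minimum. The step takes a climb of 33.4 kcal/mol to the saddle point. The barrier is counted from one conformer and arrangement of the partners, and a lower one is not ruled out. The second minimum sits 22.1 kcal/mol above the first. The second minimum then needs 11.3 kcal/mol for the reverse step. On the barrier the forecaster named 30.0 kcal/mol, which is 3.4 kcal/mol too low. The guess of 12.0 kcal/mol for the end minus the start came out 10.1 kcal/mol too low.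

Now the geometry. C4-Br3 moves from 1.90 Å in the first minimum to 2.25 Å in the transition state and to 3.17 Å in the second minimum. Cu1-C4 is 2.06 Å in the transition state and 1.89 Å in the second minimum. Cu1-Br3 is 2.37 Å at the saddle and 2.36 Å in the second minimum. Cu1-N2 runs from 1.97 Å in the transition state to 1.89 Å in the second minimum. The angle C4-Cu1-Br3 goes from 61° at the transition state to 96° in the second minimum. At the transition state the angle N2-Cu1-C4 is 98°, in the second minimum 81°. The guess of 1.98 Å for Cu1-C4 in the transition structure lay 0.08 Å too short. The guess of 2.25 Å for C4-Br3 at the saddle met the computed value.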